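`Br[c:7]1[cH:1][cH:3]o[cH:8]1.O=C/[CH:4]=[CH:5]/C(F)(F)F`

Bromine sits on C7 of the five-membered ring `Br[c:7]1[cH:1][cH:3]o[cH:8]1`, next to the reacting carbon C8, and the ring oxygen is bonded to both reacting carbons of that ring, C3 and C8. The open-chain partner `O=C/[CH:4]=[CH:5]/C(F)(F)F` carries a formyl group on C4 and a trifluoromethyl group on C5, drawn trans across their double bond, and the product side is the bicycle `O=C[C@@H:4]1[C@@H:8]2O[C@@H:3]([CH:1]=[C:7]2Br)[C@H:5]1C(F)(F)F`. The step drawn here, read from left to right, is a Diels-Alder reaction. On the product side two bonds are new, C3-C5 and C8-C4. The formyl-bearing carbon C4 is now bonded to C8, the neighbour of the bromine-bearing C7, and the trifluoromethyl-bearing carbon C5 is bonded to C3, the carbon on the far side of the oxygen. What is gone are three double bonds, with each atom pair still joined. C5-C4 drops to a single bond. C7-C8 drops to a single bond. C3-C1 drops to a single bond. C1-C7 rises to a double bond, with bromine on its C7 end. C3, C1, C7, C8, C4 and C5 make up a six-membered ring, and the oxygen is a one-atom bridge between C3 and C8. C3, C4, C5 and C8 each carry one hydrogen and are drawn with a defined configuration. Only the level of the energy changes: the geometries are those of B3LYP-D3(BJ)/def2-SVP; the comparison is of electronic energies in the gas phase; by reaction energy is meant the difference between the separate, relaxed molecules of the two sides. The reaction energy of this step is -5.0 kcal/mol at B3LYP/def2-SVP, -14.5 kcal/mol at B3LYP-D3(BJ)/def2-SVP; that is a shift of -9.5 kcal/mol. In this class, with 4,069 steps counted, the shift has a median of -9.3 kcal/mol, eight of ten from -11.3 kcal/mol to -7.7 kcal/mol; among those counted, this step lies inside that span. For a further step in this class, the class's rule gives its reaction energy at B3LYP-D3(BJ)/def2-SVP as the one at B3LYP/def2-SVP less 9.3 kcal/mol; the margin is 2.0 kcal/mol (how far the span above reaches from its median); what the margin covers is the shift's spread among the counted steps, not the error of either level. Applied to this step, the rule turns -5.0 kcal/mol into -14.3 kcal/mol (less 9.3 kcal/mol), against -14.5 kcal/mol at B3LYP-D3(BJ)/def2-SVP; 0.2 kcal/mol apart, inside the margin.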